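Look at what sits on the reacting atoms in `C[CH2:8][OH:6].C[C:9](COC(F)(F)F)=[O:1]>>C[CH:8]=[O:6].C[C@@H:9](COC(F)(F)F)[OH:1]`. On the left, C8 carries a methyl group, the oxygen O6 and the hydrogen H8, and O6 carries H6. C9 is a carbonyl carbon, double bonded to O1. On one side it has a methyl group, and on the other a methylene that leads through an ether oxygen to a trifluoromethyl group. What must change? H8-C8 and O6-H6 break, while H8-C9 and H6-O1 form. C8-O6 rises to a double bond and C9-O1 drops to a single bond. The step drawn here, read from left to right, is an uncatalysed transfer of two hydrogens from an alcohol to a carbonyl group.

What would you predict from the drawing alone? The forecaster pictured both hydrogens moving in one concerted motion through a cyclic arrangement. The forecaster reasoned that the shift of H8 to C9 would be costly, since no metal or acid would be there to polarize the carbonyl. It reasoned that the cyclic arrangement alone would have to organize both movements. The forecaster judged the height of the barrier from these burdens.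

And the overall energy? The forecaster assumed that a ketone would be stabilized against an aldehyde by its extra alkyl group, so the swap should cost energy. The forecaster reasoned that the oxygen near the carbonyl would destabilize the ketone a little. The new hydroxyl on O1 might also bind to the ether oxygen of the side chain for a small gain. These effects were expected to offset the penalty in part and leave a net cost.

The level is ωB97M-V/def2-TZVP//B3LYP-D3(BJ)/def2-SVP in the gas phase, the energies are given in electronic energy and a barrier is counted from the separated molecules, unless something else is named. How high is the saddle point? The calculation gives a barrier of 27.9 kcal/mol in electronic energy above the separated molecules at ωB97M-V/def2-TZVP//B3LYP-D3(BJ)/def2-SVP in the gas phase. The blind forecast of 47.0 kcal/mol for the barrier in electronic energy above the separated molecules at ωB97M-V/def2-TZVP//B3LYP-D3(BJ)/def2-SVP in the gas phase came out 19.1 kcal/mol too high.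

Now you can walk through the kinds of energy. With vibrations included you reach a barrier of 25.0 kcal/mol in electronic energy with zero-point energy above the separated molecules at ωB97M-V/def2-TZVP//B3LYP-D3(BJ)/def2-SVP in the gas phase. And the enthalpy? There you have a barrier of 24.3 kcal/mol in enthalpy above the separated molecules at ωB97M-V/def2-TZVP//B3LYP-D3(BJ)/def2-SVP in the gas phase. The free energy of activation is the gap in free energy between the saddle point and the starting molecules at a given temperature and standard state. In this step you find a barrier of 37.0 kcal/mol in free energy (harmonic, 1 atm) above the separated molecules at ωB97M-V/def2-TZVP//B3LYP-D3(BJ)/def2-SVP in the gas phase. Change the treatment of the low modes and you reach a barrier of 37.8 kcal/mol in free energy (low modes after Grimme, 1 atm) above the separated molecules at ωB97M-V/def2-TZVP//B3LYP-D3(BJ)/def2-SVP in the gas phase. Change the standard state as well and you arrive at a barrier of 35.9 kcal/mol in free energy (low modes after Grimme, 1 M) above the separated molecules at ωB97M-V/def2-TZVP//B3LYP-D3(BJ)/def2-SVP in the gas phase.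

From where do you count? So far every barrier has started at the separated molecules. The two partners can also form a complex at the reactant end of the path, and from that minimum you get a barrier of 34.7 kcal/mol in electronic energy above the complex of the two partners at ωB97M-V/def2-TZVP//B3LYP-D3(BJ)/def2-SVP in the gas phase. In free energy the same zero gives a barrier of 31.8 kcal/mol in free energy (low modes after Grimme, 1 M) above the complex of the two partners at ωB97M-V/def2-TZVP//B3LYP-D3(BJ)/def2-SVP in the gas phase.

Where does the step lead? The path ends on a reaction energy that comes to -0.1 kcal/mol in electronic energy between the minima at the two ends of the path at ωB97M-V/def2-TZVP//B3LYP-D3(BJ)/def2-SVP in the gas phase. It also shows a reaction energy that comes to 1.1 kcal/mol in electronic energy between the minima at the two ends of the path at B3LYP-D3(BJ)/def2-SVP in the gas phase. The step has a reaction energy that comes to -0.7 kcal/mol in electronic energy between the separate, relaxed molecules of the two sides at ωB97M-V/def2-TZVP//B3LYP-D3(BJ)/def2-SVP in the gas phase. The blind forecast of 3.0 kcal/mol for the reaction energy in electronic energy between the separate, relaxed molecules of the two sides at ωB97M-V/def2-TZVP//B3LYP-D3(BJ)/def2-SVP in the gas phase came out 3.7 kcal/mol too high.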